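`Fc1c(F)c(F)c([C:8]2([N+:9](=[O:5])[O-:6])CC[CH2:1]2)c(F)c1F>>[O:5]=[N:9][OH:6].Fc1c(F)c(F)c([C:8]2=[CH:1]CC2)c(F)c1F`

`COC(OC)[C:8]1([N+:9](=[O:5])[O-:6])CC[CH2:1]1>>COC(OC)[C:8]1=[CH:1]CC1.[N:9](=[O:5])[OH:6]`

Read from left to right, both reactions drawn here are of one class: each is a five-centre loss of nitrous acid from a nitroalkane.

Both reactions start from a cyclobutane, a four-membered carbon ring in which one ring carbon carries a nitro group and one further substituent. In each reactant that ring carbon is C8, and the nitro group consists of N9, bonded to C8, with the two oxygens O5 and O6. The neighbouring ring carbon C1 carries the hydrogen H1, and the two remaining ring positions are methylene groups. In the pentafluorophenyl member and the dimethoxymethyl member alike, H1-O6 forms, H1-C1 breaks, C8-N9 breaks and C1-C8 rises to a double bond.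

The one group that is changed is the other substituent on C8. In the pentafluorophenyl member it is a benzene ring with fluorine on all five free positions, joined to C8 through a ring carbon. In the dimethoxymethyl member it is a single carbon bearing two methoxy groups and a hydrogen, and that carbon is joined to C8. In both members the group sits directly on C8, an atom of the reacting set, where C8-N9 breaks. Each reaction gives nitrous acid, in which N9 is joined to O5 and O6 and O6 carries the former H1, and a cyclobutene with its ring double bond between C1 and C8 and the group on C8.

Two barriers that lie 1.0 kcal/mol or less apart count as too close to call; every barrier below is an electronic energy at B3LYP-D3(BJ)/def2-SVP; the energies in both media rest on the geometries optimised in the gas phase; a barrier means, for both members, the height above the reactant at its lowest located minimum.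

In the gas phase one finds a barrier of 42.0 kcal/mol for the pentafluorophenyl member and of 47.6 kcal/mol for the dimethoxymethyl member; between the two lies a gap of 5.6 kcal/mol, the pentafluorophenyl member being the lower.

The pentafluorophenyl member's barrier stands at 41.6 kcal/mol and the dimethoxymethyl member's at 47.4 kcal/mol in a conductor-like polarizable continuum model of acetonitrile: the two lie 5.8 kcal/mol apart, and the pentafluorophenyl member has the lower barrier.

The change from the gas phase to the conductor-like model of acetonitrile moves the pentafluorophenyl member's barrier by -0.4 kcal/mol and the dimethoxymethyl member's by -0.2 kcal/mol; with its sign, as the dimethoxymethyl member's barrier less the pentafluorophenyl member's, the gap reads +5.6 kcal/mol and then +5.8 kcal/mol: a move of 0.2 kcal/mol.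

Among 88 counted pairs that 93 reactions of the class form, a single barrier moves by a median of 0.4 kcal/mol, the gap of a pair by a median of 0.5 kcal/mol, signs left aside; eight of ten gaps stay within 1.0 kcal/mol; 46 of the pairs have a gap that is called in the gas phase: in the conductor-like model of acetonitrile the order is kept in 40 of these, turned round in none and too close to call in 6; this pair is one of those counted.

For a further pair of this class, carry the gap over from the gas phase to the conductor-like model of acetonitrile unchanged and allow 1.0 kcal/mol, which covers eight cases of ten; a single barrier moves no further here than a gap: 0.4 kcal/mol in the median against 0.5 kcal/mol; what is counted is what the change of medium does to a pair's gap, not the error of the continuum model.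

Here the gap moves by 0.2 kcal/mol, which is within the allowance of 1.0 kcal/mol; the pair's order holds: the pentafluorophenyl member has the lower barrier in the gas phase and in the conductor-like model of acetonitrile.

How often such an estimate holds was counted on some computed cases of the class; for further cases it may hold less often.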